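`C/[N:2]=[N+:9](\C)[N-:8]C.C1[CH:3]=[CH:4]1`

Bonds to make and break at N2, N8, C3 and C4, straight from the labels in `C/[N:2]=[N+:9](\C)[N-:8]C.C1[CH:3]=[CH:4]1>>C[N:2]1[N:9](C)[N:8](C)[C@H:4]2C[C@@H:3]12`.

The step drawn here, read from left to right, is a 1,3-dipolar cycloaddition of an azimine to an alkene.

N2-C3 and N8-C4 are the two new bonds, and no atom leaves its partner. The azimine `C/[N:2]=[N+:9](\C)[N-:8]C` is an open chain of three nitrogens, N2, N9 and N8, with one methyl group on each. N9 carries the formal plus charge and N8 the formal minus charge. The alkene `[CH:4]1=[CH:3]C1` has its double bond C3-C4 inside a three-membered ring, whose third member is a methylene group. N2-N9 drops to a single bond, and C3-C4 drops to a single bond. In the product, N2, N9, N8, C4 and C3 make a five-membered ring sharing C3-C4 with the three-membered ring, and the formal charges are gone. The saddle point is exo: the methylene group, bonded to both C3 and C4, points away from N9.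

One level serves throughout, B3LYP-D3(BJ)/def2-SVP, and the energies are electronic; the zero of every barrier is the separated molecules; the geometries are those optimised in the gas phase, and a solvent model enters by single-point energies on them.

This step's barrier is 10.3 kcal/mol in a conductor-like polarizable continuum model of acetonitrile and 10.1 kcal/mol in the SMD (solvation model based on density) continuum model of acetonitrile: a change of -0.2 kcal/mol.

With 224 steps of this class counted, the same change of model shifts the barrier by -0.7 kcal/mol in the median, and by -1.2 kcal/mol to -0.3 kcal/mol in eight of ten; this step belongs to those counted and lies above that span.

Where a further step of this class comes in, the barrier in the SMD model of acetonitrile is estimated as the one in the conductor-like model of acetonitrile less 0.7 kcal/mol, in most cases within 0.5 kcal/mol (so far does the span reach from its median); the margin tells how well the one model's barrier can stand in for the other's, nothing on either model's accuracy; the margin of this class is larger than half of its median shift (0.5 kcal/mol against 0.7 kcal/mol): in eight of ten counted steps the barrier shifts the same way, by -1.2 kcal/mol at one end and -0.3 kcal/mol at the other.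

Worked through for this step, 10.3 kcal/mol less 0.7 kcal/mol equals 9.6 kcal/mol, and the calculation in the SMD model of acetonitrile has 10.1 kcal/mol, a distance of 0.5 kcal/mol, inside the margin; with nothing taken off the gap would be 0.2 kcal/mol: on this step the rule does worse than leaving the barrier as it is; the margin goes by the span's longer side, so a step past the end that lies nearer the median may still be inside it.

How often such an estimate holds was counted on some computed cases of the class; for further cases it may hold less often.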